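The forecaster could see the drawn structures, the bonds that change, the level and the medium; it could see no length, no bond order and no energy from the calculation. The reactant is `C=[C:9](O)[N:7](C)[NH:3][CH3:8]`. In it C9 carries a hydroxyl group and a terminal methylene group and is bonded to N7. N7 carries a methyl group and is bonded to N3, and N3 carries the methyl carbon C8, to which H8 is attached. The product side holds two molecules, `C/[N:7]=[NH+:3]\[CH2-:8]` and `[H]/[O+]=[CH:9]\[CH2-]`. Set beside the reactant, they show three drawn changes: C8-H8 breaks, C9-H8 forms, and N7-C9 breaks. The reacting atoms H8, C8, N3, N7 and C9 form a ring of five atoms at the transition state.

The forecaster reasoned that a ring of five should be less comfortable for such a hydrogen shift with cleavage than a ring with one atom more. It pictured H8 as a hydride-like particle that would have to attach to C9. The forecaster judged that C9 would have no electrophilic character in the reactant, so the transfer was expected to be disfavoured electronically. The forecaster held that the lone pair on N7 would strengthen the bond to C9 by conjugation with the enol. The forecaster thought that the methyl group on N7 and the hydroxyl group on C9 would offer no help worth counting. The barrier was expected to be very high for these reasons. The forecaster assumed that both charge-separated products would lie high above the reactant. The forecaster inferred that the transition state should look like the products and should therefore be late. The bond from C8 to H8 was expected to be much stretched, and the bond from N7 to C9 was expected to be largely cut.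

The geometry comes first. At the saddle point the calculation gives 1.30 Å for C9-H8 and 1.49 Å for C8-H8 and 2.04 Å for N7-C9 at the transition state. For the hydrogen between its two carbon atoms, C8-H8 at the transition state, 1.49 Å, is longer than C9-H8, 1.30 Å. A length alone does not tell what share of its change a bond has made, and for that a second kind of quantity is needed: the bond orders are of Wiberg's kind, in the IAO basis and the charges are IAO charges, at B3LYP-D3(BJ)/def2-SVP on the data set's geometries. For the three forming and breaking bonds the calculation gives a bond order of 0.55 for C9-H8 at the transition state, a bond order of 0.40 for C8-H8 and a bond order of 0.44 for N7-C9. The two bonds of the hydrazine skeleton that stay in place show a bond order of 1.20 for C8-N3 and a bond order of 1.23 for N7-N3. On how far each changing bond has come: C9-H8 has made 59% of its change in bond order, C8-H8 has made 58% of its change in bond order, and N7-C9 has made 61% of its change in bond order. The calculation also gives on average the three forming and breaking bonds stand at 59% of their change in bond order, with a synchronicity of 0.99 at the transition state. The charges at the ring atoms are the next thing to ask about. The calculation gives C8 with a charge of -0.28 e at the transition state and H8 with a charge of 0.12 e, and on the other side of the ring C9 with a charge of 0.13 e and N7 with a charge of -0.23 e. The charge on H8 is positive, so by this measure the forecaster's picture of a hydride-like particle does not hold.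

The question of height remains, and it needs a convention: what follows is electronic energy at B3LYP-D3/TZVP in the gas phase wherever nothing else is named, with each barrier counted from the reactant as the data set optimised it on its own. The energies are the RGD1 data set's own, at B3LYP-D3/TZVP; the set assigned the saddle point to this reaction with a trained classifier and reports no path followed from it at a DFT level; bond orders and charges are ours, at B3LYP-D3(BJ)/def2-SVP on the data set's geometries. For the fragmentation the calculation gives a barrier of 72.3 kcal/mol in electronic energy at B3LYP-D3/TZVP in the gas phase (above the reactant as the data set optimised it on its own). The two sides are set against each other by a reaction energy of 30.7 kcal/mol in electronic energy at B3LYP-D3/TZVP in the gas phase (between the molecules of the two sides, each as the data set optimised it on its own). For the back reaction the calculation gives a reverse barrier of 41.6 kcal/mol in electronic energy at B3LYP-D3/TZVP in the gas phase (above the separate products, each as the data set optimised it on its own).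

The verdicts come guess by guess. On the breaking bond to hydrogen: the blind forecast of 1.40 Å for C8-H8 at the transition state came out 0.09 Å too short, which counts as a hit. On the breaking bond between nitrogen and carbon: the forecast of 2.05 Å for N7-C9 came out 0.01 Å too long, which counts as a hit. On the position of the saddle point: the blind forecast that the transition state would be late does not hold: this is a central transition state. On the height: the blind forecast of 55.0 kcal/mol for the barrier in electronic energy at B3LYP-D3/TZVP in the gas phase (above the reactant as the data set optimised it on its own) came out 17.3 kcal/mol too low.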